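Let's start with what stands on the board: `CO[C:3]([CH:8]=[CH2:7])=[CH2:2].Clc1ccccc1[CH:9]=[O:6]>>CO[C:3]1=[CH:8][CH2:7][O:6][C@@H:9](c2ccccc2Cl)[CH2:2]1`. A methoxy group sits on C3, and C3 is also joined to the methylene end C2 and to C8, which carries the terminal carbon C7. In the other molecule, C9 is the aldehyde carbon, double-bonded to O6 and attached to a benzene ring that has a chlorine on the neighbouring ring carbon.

The step drawn here, read from left to right, is a hetero-Diels-Alder reaction of a diene with a heterodienophile.

Two bonds form, C2-C9 and C7-O6, and a ring of six atoms closes. In the drawing, C3-C8 rises to a double bond, while C2-C3, C8-C7 and C9-O6 each drop to a single bond.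

How high should the climb be? The forecaster reasoned that the methoxy group on C3 pushed electron density toward C2. It thought the chlorine-bearing aryl group slightly raised the electrophilicity of C9. The forecaster argued that this polarization would put the barrier below that of an unactivated all-carbon case, but that a carbonyl would be a poorer partner than an activated alkene.

And how far down should the step lead? The forecaster reasoned that two pi bonds would give way to two sigma bonds and a new ring. It expected the lost conjugation between the carbonyl and the aryl ring to count against that gain. It concluded that the step would release less energy than an all-carbon case.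

Now we need a common footing for the energies: unless something else is named, an energy here is an electronic energy at ωB97M-V/def2-TZVP on geometries from B3LYP-D3(BJ)/def2-SVP in the gas phase and a barrier is counted from the separated molecules. This step's numbers are for its exo transition state, which lies above the endo one. At the saddle point, the calculation finds a 22.2 kcal/mol barrier above the separated molecules, in electronic energy at ωB97M-V/def2-TZVP//B3LYP-D3(BJ)/def2-SVP in the gas phase.

On the height of the climb: the blind forecast of 24.0 kcal/mol for the barrier in electronic energy above the separated molecules at ωB97M-V/def2-TZVP//B3LYP-D3(BJ)/def2-SVP in the gas phase proved 1.8 kcal/mol too high, which counts as a hit.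

Next, we keep the structures and change only the way we compute the energy. One set of structures, the saddle point and the minima on both sides as optimised at B3LYP-D3(BJ)/def2-SVP, gives a barrier in electronic energy above the separated molecules in the gas phase of 17.3 kcal/mol at B3LYP-D3(BJ)/def2-SVP, 25.6 kcal/mol at B3LYP/6-31G(d), 21.5 kcal/mol at M06-2X/6-311+G(d,p), 22.9 kcal/mol at M06-2X/def2-TZVP and 22.2 kcal/mol at ωB97M-V/def2-TZVP. We can now walk through the shifts one at a time. First, going from B3LYP-D3(BJ)/def2-SVP to B3LYP/6-31G(d)//B3LYP-D3(BJ)/def2-SVP, in electronic energy in the gas phase, raises the barrier, counted from the separated molecules, by 8.3 kcal/mol. Next, going from B3LYP-D3(BJ)/def2-SVP to M06-2X/6-311+G(d,p)//B3LYP-D3(BJ)/def2-SVP, in electronic energy in the gas phase, raises the barrier, counted from the separated molecules, by 4.2 kcal/mol. And then, going from B3LYP-D3(BJ)/def2-SVP to M06-2X/def2-TZVP//B3LYP-D3(BJ)/def2-SVP, in electronic energy in the gas phase, raises the barrier, counted from the separated molecules, by 5.6 kcal/mol.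

That leaves the far end of the step. The step shows a reaction energy that comes to -18.9 kcal/mol between the minima at the two ends of the path, in electronic energy at ωB97M-V/def2-TZVP//B3LYP-D3(BJ)/def2-SVP in the gas phase. We also find a reaction energy that comes to -15.8 kcal/mol between the minima at the two ends of the path, in electronic energy at B3LYP-D3(BJ)/def2-SVP in the gas phase. The same step brings a reaction energy that comes to -27.1 kcal/mol between the separate, relaxed molecules of the two sides, in electronic energy at ωB97M-V/def2-TZVP//B3LYP-D3(BJ)/def2-SVP in the gas phase. The blind forecast of -18.0 kcal/mol for the reaction energy in electronic energy between the separate, relaxed molecules of the two sides at ωB97M-V/def2-TZVP//B3LYP-D3(BJ)/def2-SVP in the gas phase proved 9.1 kcal/mol too high.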